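`C[C@@H](O)C[NH:5][CH:4]=O`

The bonds of this step change in a ring of four reacting atoms at the saddle point, N5, C4, H4 and H5, and the reaction as drawn is `C[C@@H](O)C[NH:5][CH:4]=O>>C[C@@H](O)C[N:5]=[C:4]=O.[H][H]`. In this step a hydrogen-hydrogen bond forms, a carbon-hydrogen bond breaks, a hydrogen-nitrogen bond breaks and a carbon-nitrogen single bond becomes a double bond; the steps of its class, steps that start from one molecule, taken from two public data sets and computed anew, all share this pattern of bonds between the same elements. Membership goes by the changing bonds and by which of them share an atom, not by what else the molecule bears; the largest member has 8 non-hydrogen atoms.

The reactant is one small molecule, a formamide. Its carbonyl carbon, C4, bears a double bond to oxygen, a single bond to N5 and the hydrogen H4. N5 bears the hydrogen H5 and C4, and its third bond goes to a methylene carbon. That methylene group is joined to a carbon that carries a hydroxyl group, a methyl group and a hydrogen, with its configuration drawn. H4 and H5 stand on C4 and N5, two atoms bonded to each other. C4-H4 breaks and N5-H5 breaks, which takes one hydrogen from each of these atoms. H5-H4 forms, and the pair leaves as a separate molecule of dihydrogen, the second product. N5-C4 rises to a double bond. The other product is an isocyanate: C4 now bears two double bonds, one to N5 and one to oxygen, and N5 bears that double bond and its methylene carbon.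

The two barriers are taken from the minimum at the reactant end of the path; one level serves throughout, B3LYP-D3(BJ)/def2-SVP, for geometries and harmonic frequencies too; free energies are for an ideal gas at 1 atm, 298.15 K; in this class one molecule passes through the saddle point. The Gibbs free energy of activation is the electronic barrier plus the changes in zero-point energy and thermal enthalpy, plus the entropy term, which is minus the temperature times the change in entropy. In electronic energy the barrier is 84.6 kcal/mol, in free energy 77.1 kcal/mol: this step's correction comes to -7.5 kcal/mol. Taken alone the entropy term amounts to -0.7 kcal/mol; with one molecule, translation is kept and rotation nearly so, and what changes is vibration. Counted over 50 of the class's steps, the correction has a median of -7.0 kcal/mol; the middle four fifths reach from -8.6 kcal/mol to -6.2 kcal/mol; the step told here lies inside that range. An estimate for a further step of the class: its electronic barrier with 7.0 kcal/mol taken off, give or take 1.6 kcal/mol; at least four counted steps in five bear that out. Here: 77.6 kcal/mol with the median correction, 77.1 kcal/mol by the calculation: 0.5 kcal/mol apart, inside the margin.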